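In `CCC(=O)[C:1]#[N+:6][S-:5]`, C1 carries a ketone carbonyl group, whose other side bears an ethyl group, and C1 is triple-bonded to N6. N6 has the formal positive charge, and S5, attached to N6, has the formal negative charge. The reacting chain therefore runs through three atoms: C1, N6 and S5. In `COC(=O)[C:4]#[N:8]`, C4 carries the methyl ester group and is triple-bonded to N8, which gives a reacting unit of two atoms. Each of the two carbons at a reacting position thus has a carbonyl group directly beside it. The step as drawn is `CCC(=O)[C:1]#[N+:6][S-:5].COC(=O)[C:4]#[N:8]>>CCC(=O)[c:1]1[n:6][s:5][c:4](C(=O)OC)[n:8]1`.

The step drawn here, read from left to right, is a 1,3-dipolar cycloaddition of a nitrile sulfide to a cyano group.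

Two bonds form. C1-N8 joins the ketone-bearing carbon to the nitrogen of the cyano group, and S5-C4 joins the sulfur to the ester-bearing carbon. The product has a five-membered ring. In that ring, N6 stands between C1 and S5, and N8 stands between C1 and C4. The ketone and ester groups are drawn alike on both sides, each on its own ring carbon. C1-N6 and N8-C4 are each drawn as triple bonds on the left and stand as ring bonds on the right.

Throughout, energies are given in electronic energy at B3LYP-D3(BJ)/def2-SVP in the gas phase and a barrier is counted from the complex of the two partners, unless something else is named. In addition, the bond orders are of Wiberg's kind, in the IAO basis.

What do C1-N8 and S5-C4 look like on the way up? 26% into the stretch of the path in which the bonds change, the electronic energy at B3LYP-D3(BJ)/def2-SVP in the gas phase stands at 9.2 kcal/mol above the complex of the two partners; C1-N8 is 2.14 Å long (bond order 0.23), S5-C4 is 2.70 Å long (0.19).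

How high is the barrier that the complex has to pass? The calculation gives a barrier that comes to 9.5 kcal/mol above the complex of the two partners, in electronic energy at B3LYP-D3(BJ)/def2-SVP in the gas phase. Next to it stands a barrier that comes to 11.9 kcal/mol above the complex of the two partners, in electronic energy at ωB97M-V/def2-TZVP//B3LYP-D3(BJ)/def2-SVP in the gas phase.

Where does the transition state lie? The transition state is reached at 32% of the stretch of the path in which the bonds change. As for the bonds themselves, the two forming bonds have made 22% of their change in bond order at the transition state, on average: by that measure (under 40% early, over 60% late) it is early; where it lies on the way, in per cent of the stretch, is another measure. The path has a single stage.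

What lengths do C1-N8 and S5-C4 reach past the transition state? 76% into the stretch of the path in which the bonds change, the electronic energy at B3LYP-D3(BJ)/def2-SVP in the gas phase stands at 18.7 kcal/mol below the complex of the two partners; C1-N8 is 1.47 Å long (bond order 1.05), S5-C4 is 2.17 Å long (0.79).

From the point at 76% of that stretch the energy has 28.7 kcal/mol yet to fall to the minimum at the product end of the path. The step comes with a reaction energy of -47.4 kcal/mol between the minima at the two ends of the path, in electronic energy at B3LYP-D3(BJ)/def2-SVP in the gas phase. For steps of this kind the more reliable ωB97M-V/def2-TZVP puts the reaction energy about 8 kcal/mol lower than B3LYP-D3(BJ)/def2-SVP does, which would make it about -55 kcal/mol for this step.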